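`C=[C:5](C)[CH:6](C)[NH:2][CH:9]=O`

You start at the reacting atoms: on N2 you see a formyl group and one hydrogen, on C6 a hydrogen and a methyl group, and on C5 a methyl group and a methylene end, as you can read from `C=[C:5](C)[CH:6](C)[NH:2][CH:9]=O>>[H]/[N:2]=[CH:6]/C.C=[C:5](C)[CH:9]=O`. The steps of one class all share one pattern of changing bonds between the same elements; in this step a carbon-carbon bond forms, a carbon-carbon bond breaks, a carbon-nitrogen bond breaks and a carbon-nitrogen single bond becomes a double bond; the members are steps that start from one molecule, taken from two public data sets and computed anew. Membership goes by the changing bonds and by which of them share an atom, not by what else the molecule bears; the largest member has 10 non-hydrogen atoms. What is the reactant, then? It is a formamide, with the formyl carbon C9 carrying its oxygen and a hydrogen. N2 links C9 to C6, and C6 links N2 to the alkene carbon C5, which gives you the chain C5, C6, N2, C9. Which bonds change along that chain? C5-C9 forms, C5-C6 breaks and C9-N2 breaks, and C6-N2 rises to a double bond. What do the reacting atoms make at the saddle point? C5, C6, N2 and C9 form a ring of four atoms there. And what comes out? You get two molecules from one. One is an imine, in which N2 now bears one hydrogen and C6 bears a hydrogen and its methyl group. The other is an aldehyde, in which C9 is now bonded to the alkene carbon C5. The geometries come from B3LYP-D3(BJ)/def2-SVP; the barriers, electronic energies in the gas phase, count from the minimum at the reactant end of the path. This step's barrier reads 95.5 kcal/mol at B3LYP/def2-SVP and 94.3 kcal/mol at B3LYP-D3(BJ)/def2-SVP, a move by -1.2 kcal/mol. Over 162 steps of the class, computed alike, that change has a median of -0.6 kcal/mol; its middle eight tenths run from -1.7 kcal/mol to +0.2 kcal/mol: this step lies inside that span. The class's median move, -0.6 kcal/mol, is smaller than the allowance, so it is the allowance that counts; the barrier at B3LYP-D3(BJ)/def2-SVP of a next step computed alike is estimated by its barrier at B3LYP/def2-SVP with the class's median added, give or take 1.1 kcal/mol: in the class itself that held for eight of ten or more of the steps. If nothing is added, this step's barrier at B3LYP/def2-SVP is 1.2 kcal/mol off the one at B3LYP-D3(BJ)/def2-SVP; the sum with the median, 94.9 kcal/mol, is 0.6 kcal/mol off, within the allowance. This step is one of the 162 steps counted.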